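What exactly happens to the bonds of this dioxazolone when it gives off carbon dioxide?

Look at what sits on the ring in the reaction as drawn, `O=[c:1]1[o:7][n:8][c:9](-[c:2]2ccc(C3CC3)nc2)[o:6]1>>O=[C:1]=[O:7].c1c[c:2]([N:8]=[C:9]=[O:6])cnc1C1CC1`: C9 carries a pyridine ring, joined through its C2, and C1 carries a carbonyl oxygen. The step drawn here, read from left to right, is a loss of carbon dioxide from a dioxazolone to an isocyanate (the Lossen type).

The reactant, `O=[c:1]1[o:7][n:8][c:9](-[c:2]2ccc(C3CC3)nc2)[o:6]1`, holds one five-membered ring with a carbonyl group in it. That ring runs from C1 through O7, N8, C9 and O6 back to C1. C1 stands between the two ring oxygens, O7 and O6. C9 stands between N8 and O6, and N8 has O7 as its other ring neighbour and carries no substituent. In the pyridine ring, C2 has a carbon bearing hydrogen on either side, and the ring nitrogen lies one carbon away from C2. The cyclopropyl group stands on the ring carbon opposite C2, next to that ring nitrogen, and none of its bonds changes.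

Now the changes. Three bonds break. C2-C9 breaks, so the pyridine ring is lost from C9. N8-O7 breaks and C1-O6 breaks, so the five-membered ring opens at two places and falls into two fragments. One new bond appears: C2-N8 forms. C9-O6 rises to a double bond, and O7-C1 rises to a double bond. One fragment is `O=[C:1]=[O:7]`, with C1 bearing two doubly bonded oxygens. The other is `[O:6]=[C:9]=[N:8][c:2]1ccc(C2CC2)nc1`, where the pyridine ring bears a new isocyanate group through N8, ending in C9 and O6.

Counted from the reactant at its lowest located minimum; in this class one molecule passes through the saddle point; all at B3LYP-D3(BJ)/def2-SVP in the gas phase, the geometries and harmonic frequencies too. Vibrations keep half a quantum each even at absolute zero: the zero-point energy; its change on the way to the saddle point goes into the barrier. 41.7 kcal/mol in electronic energy, 38.5 kcal/mol with zero-point energy: a correction of -3.2 kcal/mol. Over 233 counted reactions of the class: a median of -3.2 kcal/mol, -3.3 kcal/mol to -3.0 kcal/mol for four in five. For a further reaction of the class: its electronic barrier less 3.2 kcal/mol, margin 0.2 kcal/mol: enough in at least four of five counted reactions. Here: 38.5 kcal/mol with the median correction, 38.5 kcal/mol by the calculation: 0.0 kcal/mol apart, inside the margin.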